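Start with what is drawn, and trust nothing else yet: `FC(F)(F)/[CH:7]=[CH:9]/[CH:4]=[CH2:3].N#CCOC(=O)[CH:6]=[CH2:5]>>N#CCOC(=O)[C@H:6]1[CH2:3][CH:4]=[CH:9][C@@H:7](C(F)(F)F)[CH2:5]1`

The trifluoromethyl group sits on C7, one end of the chain of C3, C4, C9 and C7, and the other end, C3, is a methylene end. In the other molecule the ester group sits on C6, and its neighbour C5 is a methylene end. The cyano group lies further out, on the carbon bonded to the ester's single-bonded oxygen.

As drawn, from left to right, this step is a Diels-Alder reaction.

What has to change? C3-C6 forms, and C7-C5 forms. C4-C9 rises to a double bond. C3-C4 drops to a single bond, and so do C9-C7 and C6-C5. At the saddle point the reacting atoms form a ring of six atoms, and its shape is endo, with the ester carbonyl group s-cis to the reacting C6-C5 double bond.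

That saddle point and the minima on both sides were optimised at B3LYP-D3(BJ)/def2-SVP, and each further level here is a single point on those geometries. Two things have to be known. How high is the barrier at the geometry's own level? And what becomes of that number at other levels?

Unless something else is named, an energy here is an electronic energy at B3LYP-D3(BJ)/def2-SVP in the gas phase and a barrier is counted from the separated molecules. The step has a 6.9 kcal/mol barrier in electronic energy above the separated molecules at B3LYP-D3(BJ)/def2-SVP in the gas phase. For the two ends of the step, the calculation finds a -47.4 kcal/mol reaction energy in electronic energy between the separate, relaxed molecules of the two sides at B3LYP-D3(BJ)/def2-SVP in the gas phase.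

First comes the level whose name opens with the same functional, on a different basis set. What barrier does it assign? The saddle point now carries an 18.4 kcal/mol barrier in electronic energy above the separated molecules at B3LYP/6-31G(d)//B3LYP-D3(BJ)/def2-SVP in the gas phase. Set against B3LYP-D3(BJ)/def2-SVP, B3LYP/6-31G(d)//B3LYP-D3(BJ)/def2-SVP raises the barrier, counted from the separated molecules, by 11.5 kcal/mol; both barriers are in electronic energy in the gas phase. And the two ends? Here they are separated by a -38.4 kcal/mol reaction energy in electronic energy between the separate, relaxed molecules of the two sides at B3LYP/6-31G(d)//B3LYP-D3(BJ)/def2-SVP in the gas phase.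

Next comes a different functional on a different basis set. What does it make of the same structures? They receive an 11.5 kcal/mol barrier in electronic energy above the separated molecules at M06-2X/6-311+G(d,p)//B3LYP-D3(BJ)/def2-SVP in the gas phase. Set against B3LYP-D3(BJ)/def2-SVP, M06-2X/6-311+G(d,p)//B3LYP-D3(BJ)/def2-SVP raises the barrier, counted from the separated molecules, by 4.6 kcal/mol; both barriers are in electronic energy in the gas phase. The two ends now stand at a -49.0 kcal/mol reaction energy in electronic energy between the separate, relaxed molecules of the two sides at M06-2X/6-311+G(d,p)//B3LYP-D3(BJ)/def2-SVP in the gas phase.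

The remaining two levels share one basis set, and each has to be asked the same questions. The first assigns a 16.0 kcal/mol barrier in electronic energy above the separated molecules at ωB97X-D/def2-TZVP//B3LYP-D3(BJ)/def2-SVP in the gas phase. Set against B3LYP-D3(BJ)/def2-SVP, ωB97X-D/def2-TZVP//B3LYP-D3(BJ)/def2-SVP raises the barrier, counted from the separated molecules, by 9.1 kcal/mol; both barriers are in electronic energy in the gas phase. Its value for the two ends is a -47.4 kcal/mol reaction energy in electronic energy between the separate, relaxed molecules of the two sides at ωB97X-D/def2-TZVP//B3LYP-D3(BJ)/def2-SVP in the gas phase.

The second assigns a 14.4 kcal/mol barrier in electronic energy above the separated molecules at ωB97M-V/def2-TZVP//B3LYP-D3(BJ)/def2-SVP in the gas phase. Set against B3LYP-D3(BJ)/def2-SVP, ωB97M-V/def2-TZVP//B3LYP-D3(BJ)/def2-SVP raises the barrier, counted from the separated molecules, by 7.5 kcal/mol; both barriers are in electronic energy in the gas phase. Its value for the two ends is a -48.3 kcal/mol reaction energy in electronic energy between the separate, relaxed molecules of the two sides at ωB97M-V/def2-TZVP//B3LYP-D3(BJ)/def2-SVP in the gas phase.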